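Of the bonds in `CC[C:7](=[O:9])[N:3](C)[SiH:5](C)C>>CC/[C:7]([O:9][SiH:5](C)C)=[N:3]\C`, Si5-O9 is the one that forms and Si5-N3 the one that breaks. As drawn, from left to right, this step is a 1,3-shift of a silyl group from nitrogen to oxygen.

The reactant, `CC[C:7](=[O:9])[N:3](C)[SiH:5](C)C`, is a neutral amide of propanoic acid with a silyl group on its nitrogen. C7 is the carbonyl carbon: it carries an ethyl group, a double bond to O9 and a single bond to N3. N3 has three neighbours: C7, a methyl group and Si5. Si5 has four neighbours: N3, two methyl groups and one hydrogen. O9 is bonded to C7 alone. The reacting atoms therefore make up an open chain of four, Si5, N3, C7 and O9, and the two ends of that chain, Si5 and O9, share no bond in the reactant.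

Two further bonds of the chain change their order: N3-C7 rises to a double bond and C7-O9 drops to a single bond. The ethyl group, the methyl group on N3, and the two methyl groups and the hydrogen on Si5 stay on their atoms as drawn, and none of their bonds changes.

The product, `CC/[C:7](=[N:3]\C)[O:9][SiH:5](C)C`, is a silyl imidate: O9 now bridges C7 and Si5, and N3 bears its methyl group and the double bond to C7. Neither drawn structure holds a ring, and neither carries a formal charge. Reactant and product are isomers of each other.

B3LYP-D3(BJ)/def2-SVP, gas phase, for energies, geometries and harmonic frequencies alike; in this class one molecule passes through the saddle point, and both barriers count from the reactant at its lowest located minimum. Zero-point energy is what a molecule's vibrations keep at absolute zero; a barrier takes in its change from starting point to saddle point. A correction of -0.5 kcal/mol leads from 17.5 kcal/mol in electronic energy to 17.0 kcal/mol with zero-point energy. 104 reactions of the class are counted: their median correction is -0.5 kcal/mol, and four of five run from -0.8 kcal/mol to -0.3 kcal/mol. For a further reaction of the class: its electronic barrier less 0.5 kcal/mol, margin 0.3 kcal/mol: enough in at least four of five counted reactions. For this reaction the median correction gives 17.0 kcal/mol, the computed barrier 17.0 kcal/mol: a gap of 0.0 kcal/mol, inside the margin.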